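`[Rh+2:6]<-1<-2<-3<-4([O:5]C(=[O:3])C)(<-[n:2]5c(ccc(C(=O)OC)c5OC)-c5[cH:4]ccc(-c6ccccc6)c5C)<-[cH]5[cH]1[cH]4[cH]2[cH-]53`

A: Next to the metal sits a pyridine, held through N2, with a methoxy group on the ring carbon beside N2 and an ester on the carbon after that. On the other side of N2, the pyridine carries an aryl ring that bears C4.

B: That aryl ring has a methyl group on its other carbon beside the link between the rings, and a phenyl group follows the methyl group. Here is the step: `[Rh+2:6]<-1<-2<-3<-4([O:5]C(=[O:3])C)(<-[n:2]5c(ccc(C(=O)OC)c5OC)-c5[cH:4]ccc(-c6ccccc6)c5C)<-[cH]5[cH]1[cH]4[cH]2[cH-]53>>[Rh+2:6]<-1<-2<-3<-4<-5(<-[O:5]=C(C)[OH:3])(<-[cH-]6[cH]4[cH]1[cH]3[cH]62)[c:4]1ccc(-c2ccccc2)c(c1-c1ccc(C(=O)OC)c(OC)[n:2]51)C`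

A: Arrows in the drawing mark ligand atoms that lend electrons to the metal, and arrows from neighbouring carbons stand together for one side-on hold.

B: At the start Rh6 holds cyclopentadienyl and acetate, and at the start C4 is within reach of Rh6, a contact that is not drawn.

A: The step is a carbon-hydrogen cleavage at rhodium in which a bound carboxylate takes the hydrogen.

B: By the drawing, Rh6-C4 and H4-O3 form, and C4-H4 breaks. In the end drawing, a five-membered ring holds Rh6, N2 and C4, and acetic acid stays on Rh6 through its carbonyl oxygen.

A: Energies and structures rest on the neural network potential OrbMol v2.

B: The forecast came first, and it saw the drawing, the type of step and a note on the start, and no number. The forecaster took the metal for a cationic, fairly electrophilic rhodium under a small unsubstituted ring that crowded little and donated moderately. It reasoned that N2 already anchored the substrate, that C4 was pre-positioned in a weakly agostic start, and that the free acetate oxygen O3 could take H4 through a six-membered arrangement, which called for little reorganisation and a modest concerted barrier with a fairly late, metal-assisted proton transfer. Against this it set the methoxy group, which crowded the metal and twisted the pyridine, and the methyl group, which resisted the near-planar metallacycle by clashing with a pyridine ring hydrogen; both, it judged, lifted the saddle point and penalised the product. The ester, it thought, made the pyridine a weaker donor, sharpening the metal while holding the nitrogen less well. The product gained a strong bond from rhodium to aryl and kept acetic acid on the metal, which it judged roughly thermoneutral to slightly uphill in the gas phase, with the strain tipping it upward. At the saddle point it pictured Rh6-C4 almost formed and C4-H4 substantially stretched, with the hydrogen about midway.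

A: The complex bears one positive charge, with no counterion.

B: OrbMol v2 imitates ωB97M-V/def2-TZVPD; a small network taught at this level on like steps corrected the electronic energies.

A: The electronic energies contain no zero-point energy, and a hydrogen moves in this step.

B: The scale is gas-phase electronic energy, from the starting minimum.

A: The calculation gives an 8.4 kcal/mol barrier.

B: The path started from a single starting conformer.

A: The barrier counts from the form with a free carboxylate arm, not from the chelate. The forecast of 14.0 kcal/mol for the barrier proved 5.6 kcal/mol too high.

B: What of the whole step?

A: The end lies 8.8 kcal/mol below the start, and the guess of 4.0 kcal/mol for the end minus the start was 12.8 kcal/mol too high.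

B: What happens at the metal?

A: Rh6-C4 goes from 2.49 Å in the starting form to 2.18 Å at the top of the barrier and to 2.02 Å in the final form. On Rh6-C4 at the saddle the forecaster gave 2.21 Å, which is 0.03 Å too long. Rh6-O5 goes from 2.03 Å through 2.08 Å at the top of the barrier to 2.15 Å.

B: And the hydrogen on its way across?

A: C4-H4 moves from 1.08 Å in the starting form to 1.30 Å at the top of the barrier. The guess for C4-H4 at the transition state, 1.36 Å, turned out 0.06 Å too long. H4-O3 goes from 1.36 Å at the top of the barrier to 0.98 Å in the final form.

B: What angles does the saddle point take?

A: At the top of the barrier the angle C4-H4-O3 comes to 168°. At the top of the barrier the angle O5-Rh6-C4 comes to 101°. At the top of the barrier the angle N2-Rh6-C4 is 77°, in the final form 78°.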